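`C[C:3]1=[CH:2][CH2:6][S:1](=O)(=O)[CH2:4][CH:5]=[CH:7]1>>C/[C:3]([CH:2]=[CH2:6])=[CH:7]/[CH:5]=[CH2:4].O=[S:1]=O`

`N#C[C:3]1=[CH:2][CH2:6][S:1](=O)(=O)[CH2:4][CH:5]=[CH:7]1>>N#C/[C:3]([CH:2]=[CH2:6])=[CH:7]/[CH:5]=[CH2:4].O=[S:1]=O`

As drawn, from left to right, either reaction is a cheletropic loss of sulfur dioxide from a 2,7-dihydrothiepine 1,1-dioxide to a hexa-1,3,5-triene whose middle double bond is cis along the chain.

The single change between the two structures is the group on C3: a methyl group in the methyl member, a cyano group in the cyano member. Each reactant is a seven-membered ring of six carbon atoms and one sulfur atom, and the sulfur carries two oxygen atoms. Going round the ring from sulfur, S1 is bonded to C6, C6 to C2, C2 by a double bond to C3, C3 to C7, C7 by a double bond to C5, C5 to C4, and C4 back to S1. In both reactions C6-S1 and C4-S1 break, and S1 leaves with its two oxygens as sulfur dioxide. C2-C3 and C7-C5 drop to single bonds, while C6-C2, C3-C7 and C5-C4 rise to double bonds. The changed group stands on neither carbon bonded to sulfur: C3 lies two bonds from C6 and three bonds from C4, and C3 is an end of the two ring bonds C2-C3 and C3-C7. The open chain of the organic product runs C6, C2, C3, C7, C5, C4, a triene with the methyl or cyano group on C3, at one end of its middle double bond.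

All barriers here are electronic energies in the gas phase; either member's barrier starts from the reactant at its lowest located minimum; which barrier is the lower is said only for gaps over 1.0 kcal/mol; the energies at both levels rest on the geometries optimised at B3LYP-D3(BJ)/def2-SVP. The methyl member's barrier stands at 21.3 kcal/mol and the cyano member's at 20.1 kcal/mol at B3LYP-D3(BJ)/def2-SVP, a gap of 1.2 kcal/mol with the cyano member as the lower. At ωB97M-V/def2-TZVP the calculation gives 38.4 kcal/mol for the methyl member and 36.9 kcal/mol for the cyano member, a gap of 1.5 kcal/mol with the cyano member as the lower. With the change of level the methyl member's barrier moves by +17.1 kcal/mol and the cyano member's by +16.8 kcal/mol; with its sign, as the cyano member's barrier less the methyl member's, the gap reads -1.2 kcal/mol and then -1.5 kcal/mol: a move of 0.3 kcal/mol. Taking the counted pairs of the class together, 128 pairs of 92 reactions, by size, the median move is 17.0 kcal/mol for a barrier and 0.4 kcal/mol for a gap, and eight gaps of ten move by 0.6 kcal/mol or less; of the 67 pairs whose gap is called at B3LYP-D3(BJ)/def2-SVP, the order at ωB97M-V/def2-TZVP is the same in 59, the reverse in none and too close to call in 8; this pair is among those counted. When a further pair of the class is taken up, the gap at B3LYP-D3(BJ)/def2-SVP carries over to ωB97M-V/def2-TZVP as it is, within 0.6 kcal/mol in eight cases of ten; a barrier by itself moves by 17.0 kcal/mol in the median, at least twice as far as a gap (0.4 kcal/mol); these numbers leave aside how near either level comes to the truth. With 0.3 kcal/mol, the move of this pair's gap lies within the allowance of 0.6 kcal/mol; and the order stands: the lower barrier is the cyano member's at B3LYP-D3(BJ)/def2-SVP and at ωB97M-V/def2-TZVP.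

How often such an estimate holds was counted on some computed cases of the class; for further cases it may hold less often.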